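The bonds to be made and broken in `C/[N:5]=[CH:6]/C.C=[CH:2][NH:1]C>>C=[CH:2][N:5](C)[C@H:6](C)[NH:1]C` are these: N1-C6 and C2-N5 form, N1-C2 breaks, and C6-N5 drops to a single bond. The steps of its class are taken from two public data sets and computed anew: those in which the same pattern of bonds between the same elements forms, breaks and changes in order. One reactant, `C/[CH:6]=[N:5]/C`, is the imine of acetaldehyde and methylamine. Its N5 carries a methyl group and is double-bonded to C6, and C6 carries one hydrogen and a methyl group. The two methyl groups stand trans across C6-N5 as drawn. The other reactant, `C=[CH:2][NH:1]C`, is a secondary enamine. Its N1 carries one hydrogen and a methyl group and is singly bonded to C2, and C2 carries one hydrogen and is double-bonded to a terminal methylene carbon. That carbon-carbon double bond is absent from the bonds that change, and the methylene end gains no new partner. The reacting atoms are therefore two nitrogens and two carbons, and at the saddle point N1, C2, N5 and C6 form a ring of four atoms. The step joins two neutral molecules into one neutral molecule, and no hydrogen changes its atom. The vinyl unit, made up of C2 and its methylene end, passes intact from N1 to N5. In the open-chain product, `C=[CH:2][N:5](C)[C@H:6](C)[NH:1]C`, C6 now bears two nitrogens, N1 and N5, beside its hydrogen and methyl group, and it is a stereocentre drawn in one configuration. N5 now bears the vinyl unit, its methyl group and C6, while N1 bears C6, its hydrogen and its methyl group. Electronic energies in the gas phase, barriers from the separated molecules; both levels on geometries from B3LYP-D3(BJ)/def2-SVP. -7.5 kcal/mol: by so much this step's barrier moves from B3LYP/def2-SVP, 67.1 kcal/mol, to B3LYP-D3(BJ)/def2-SVP, 59.6 kcal/mol. Over 106 steps of the class, computed alike, that change has a median of -6.7 kcal/mol; its middle eight tenths run from -8.1 kcal/mol to -5.1 kcal/mol: this step lies inside that span. Add the class's median to a barrier at B3LYP/def2-SVP: in eight of ten or more of these steps the sum lay within 1.6 kcal/mol of the barrier at B3LYP-D3(BJ)/def2-SVP; on a next step of the class allow for as much. For this step too the sum came within the allowance: 60.4 kcal/mol, 0.8 kcal/mol from its barrier at B3LYP-D3(BJ)/def2-SVP; with nothing added the two barriers lie 7.5 kcal/mol apart; this step is itself among the 106 steps counted.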